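What is the barrier of this step at each of two kinds of calculation, where does it stand among steps of its class, and what do I allow for on a next step?

Start with the groups that sit on the reacting atoms in the reaction as drawn: `N[C:3](O)=[O:6].C[CH2:8][C:4](C)(O)[OH:9]>>C[CH2:8][C:3](N)(O)[OH:6].C[C:4](O)=[O:9]`. A carbon-carbon bond forms, a hydrogen-oxygen bond forms, a carbon-carbon bond breaks, a hydrogen-oxygen bond breaks, a carbon-oxygen single bond becomes a double bond and a carbon-oxygen double bond becomes a single bond: this pattern the step shares with the other members of its class, steps that start from two molecules, all from a public data set, all recomputed alike. For the class it counts which bonds change and which of them share an atom, nothing else in the molecules; no member has more than 10 non-hydrogen atoms.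

The molecule on the left is carbamic acid, `N[C:3](=[O:6])O`: its C3 carries an amino group, a hydroxyl group and the doubly bonded O6. Its partner is butane-2,2-diol, `C[CH2:8][C:4](C)(O)[OH:9]`, whose C4 carries a methyl group and two hydroxyl groups, one of them O9-H9. C4 is also joined to C8, a methylene carbon with a methyl group of its own. Neither molecule holds a ring as drawn, and neither carries a formal charge. The ethyl group headed by C8 changes partner: the C8-C4 bond breaks and the new C3-C8 bond forms. H9 changes partner as well: the O9-H9 bond breaks and the new O6-H9 bond forms. In the same step C4-O9 rises to a double bond and C3-O6 drops to a single bond. At the saddle point the reacting atoms form a ring of six atoms. New in `C[CH2:8][C:3](N)(O)[OH:6]` is the ethyl group on C3, which now bears that group, the amino group and two hydroxyl groups. The other product is acetic acid, `C[C:4](=[O:9])O`, in which C4 now bears its methyl group, a hydroxyl group and the doubly bonded O9.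

Counted from the separated molecules: electronic energies, gas phase, geometries from B3LYP-D3(BJ)/def2-SVP throughout. 67.5 kcal/mol at B3LYP/def2-SVP, 59.7 kcal/mol at B3LYP-D3(BJ)/def2-SVP: this step's barrier moves by -7.8 kcal/mol between the two. Its class, 119 steps computed alike, has a median of -6.4 kcal/mol for that change, with eight of ten from -8.1 kcal/mol to -5.0 kcal/mol: this step lies inside that span. Take the barrier at B3LYP/def2-SVP of a next step computed alike and add the median of its class; the barrier at B3LYP-D3(BJ)/def2-SVP should lie within 1.7 kcal/mol of that: the sum lay that near in eight of ten or more of the steps counted. With nothing added this step's barrier at B3LYP/def2-SVP lies 7.8 kcal/mol from the one at B3LYP-D3(BJ)/def2-SVP; the class's median brings it to 61.1 kcal/mol, which is 1.4 kcal/mol off: within the allowance. This step belongs to the 119 steps counted.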